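`FC(F)(F)[C:9]1=[C:8](c2ncco2)[C:1](=[O:3])[C:5](=[O:2])[O:7]1`

A: C9 carries the trifluoromethyl group, C8 carries an oxazole ring, and O7 links C9 to C5, with the carbonyl carbons C5 and C1 bonded to each other, as drawn in `FC(F)(F)[C:9]1=[C:8](c2ncco2)[C:1](=[O:3])[C:5](=[O:2])[O:7]1>>[O+:2]#[C-:5].FC(F)(F)[C:9](=[O:7])[C:8](c1ncco1)=[C:1]=[O:3]`.

B: What happens to C5?

A: The step drawn here, read from left to right, is a loss of carbon monoxide from a furan-2,3-dione to an alpha-oxoketene.

B: Which bonds change on the way?

A: O7-C5 and C5-C1 break, and C5 leaves with O2. C5-O2 rises to a triple bond. C1-C8 rises to a double bond. O7-C9 rises to a double bond. C8-C9 drops to a single bond.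

B: What would one expect for the climb from the structures alone?

A: The forecaster reasoned that nothing has to migrate in this ring-opening. It expected the oxazole ring to delocalize the charge building at the ketene and to bring the barrier down somewhat. It thought the trifluoromethyl group would weaken the push from O7 and would ease the electronic tension of the adjacent carbonyls.

B: And the energy of the whole step?

A: Carbon monoxide should be a very stable small molecule, while the alpha-oxoketene would be a high-energy cumulene. The forecaster argued that the ring gives up two strong sigma bonds for one new pi bond and one strengthened pi bond. It expected the step to be uphill in electronic energy.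

B: Then let us have the calculation.

A: Energies are given in electronic energy at ωB97M-V/def2-TZVP//B3LYP-D3(BJ)/def2-SVP in the gas phase, unless something else is named, and a barrier is counted from the reactant at its lowest located minimum. The calculation finds a barrier in electronic energy above the reactant at its lowest located minimum at ωB97M-V/def2-TZVP//B3LYP-D3(BJ)/def2-SVP in the gas phase that comes to 25.2 kcal/mol. The blind forecast of 32.0 kcal/mol for the barrier in electronic energy above the reactant at its lowest located minimum at ωB97M-V/def2-TZVP//B3LYP-D3(BJ)/def2-SVP in the gas phase came out 6.8 kcal/mol too high.

B: What becomes of that barrier with vibrations counted?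

A: With zero-point energy we reach a barrier in electronic energy with zero-point energy above the reactant at its lowest located minimum at ωB97M-V/def2-TZVP//B3LYP-D3(BJ)/def2-SVP in the gas phase that comes to 22.5 kcal/mol. Enthalpy brings a barrier in enthalpy above the reactant at its lowest located minimum at ωB97M-V/def2-TZVP//B3LYP-D3(BJ)/def2-SVP in the gas phase that comes to 23.2 kcal/mol. Harmonic free energy comes to a barrier in free energy (harmonic, 1 atm) above the reactant at its lowest located minimum at ωB97M-V/def2-TZVP//B3LYP-D3(BJ)/def2-SVP in the gas phase that comes to 21.8 kcal/mol. The other standard state shows a barrier in free energy (harmonic, 1 M) above the reactant at its lowest located minimum at ωB97M-V/def2-TZVP//B3LYP-D3(BJ)/def2-SVP in the gas phase that comes to 21.8 kcal/mol.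

B: And the treatment of low modes after Grimme?

A: It places each vibration's entropy between that of a harmonic oscillator and that of a free rotor, the softer vibrations closer to the rotor, while zero-point energy and enthalpy stay harmonic. With it come a barrier in free energy (low modes after Grimme, 1 atm) above the reactant at its lowest located minimum at ωB97M-V/def2-TZVP//B3LYP-D3(BJ)/def2-SVP in the gas phase that comes to 21.9 kcal/mol and a barrier in free energy (low modes after Grimme, 1 M) above the reactant at its lowest located minimum at ωB97M-V/def2-TZVP//B3LYP-D3(BJ)/def2-SVP in the gas phase that comes to 21.9 kcal/mol.

B: Is there another place to start the count?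

A: The minimum at the reactant end of the path is a starting point of its own. From there the calculation has a barrier in electronic energy above the minimum at the reactant end of the path at ωB97M-V/def2-TZVP//B3LYP-D3(BJ)/def2-SVP in the gas phase that comes to 25.3 kcal/mol.

B: Where does the step lead?

A: The geometry-level energies show a reaction energy of 16.8 kcal/mol in electronic energy between the minima at the two ends of the path at B3LYP-D3(BJ)/def2-SVP in the gas phase. Those two minima also carry a reaction energy of 9.1 kcal/mol in electronic energy between the minima at the two ends of the path at ωB97M-V/def2-TZVP//B3LYP-D3(BJ)/def2-SVP in the gas phase. The separated species have a reaction energy of 9.5 kcal/mol in electronic energy between the separate, relaxed molecules of the two sides at ωB97M-V/def2-TZVP//B3LYP-D3(BJ)/def2-SVP in the gas phase. The blind forecast of 8.0 kcal/mol for the reaction energy in electronic energy between the separate, relaxed molecules of the two sides at ωB97M-V/def2-TZVP//B3LYP-D3(BJ)/def2-SVP in the gas phase came out 1.5 kcal/mol too low, which counts as a hit.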